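`[CH2:7]=[N+:6]=[N-:8].COC[C:4]1=[CH:3]CCCC1`

I read the drawing first. C4 bears a methoxymethyl group and two ring carbons. C3, its neighbour across the double bond, bears one hydrogen and one ring carbon. The ring is six-membered. The other molecule is small: a carbon end C7 with two hydrogens, a central N6, and a nitrogen end N8. The step as drawn is `[CH2:7]=[N+:6]=[N-:8].COC[C:4]1=[CH:3]CCCC1>>COC[C@:4]12CCCC[C@H:3]1[N:8]=[N:6][CH2:7]2`.

I commit to the bonds. Two bonds form: C7-C4 and N8-C3. C4-C3 drops to a single bond, and so does C7-N6. The product has a new five-membered ring fused to the six-membered one. The step drawn here, read from left to right, is a 1,3-dipolar cycloaddition of a diazo compound to an alkene.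

Before any number, I take the forecaster's reasoning. The forecaster reasoned that the oxygen of the methoxymethyl group was too remote to activate the double bond. It thought the match of the dipole's highest occupied orbital with the alkene's lowest empty one would be only modest. The forecaster argued that C7 would form the more developed bond and would meet the more substituted end at C4. It expected a cost from that approach. The forecaster reasoned that turning two pi bonds into two sigma bonds should release much energy. It expected part of that gain to be lost to the new ring and the new quaternary centre.

Now for energies. The setting, unless another is named: electronic energy, ωB97M-V/def2-TZVP//B3LYP-D3(BJ)/def2-SVP, the gas phase, with a barrier measured from the separated molecules. The calculation gives a barrier of 20.8 kcal/mol in electronic energy above the separated molecules at ωB97M-V/def2-TZVP//B3LYP-D3(BJ)/def2-SVP in the gas phase. On the height of this climb, the blind forecast of 21.0 kcal/mol for the barrier in electronic energy above the separated molecules at ωB97M-V/def2-TZVP//B3LYP-D3(BJ)/def2-SVP in the gas phase came out 0.2 kcal/mol too high, which counts as a hit.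

I go through the kinds of energy one at a time. I start with a barrier of 22.8 kcal/mol in electronic energy with zero-point energy above the separated molecules at ωB97M-V/def2-TZVP//B3LYP-D3(BJ)/def2-SVP in the gas phase. Next comes a barrier of 21.9 kcal/mol in enthalpy above the separated molecules at ωB97M-V/def2-TZVP//B3LYP-D3(BJ)/def2-SVP in the gas phase. The step to free energy brings a barrier of 35.0 kcal/mol in free energy (harmonic, 1 atm) above the separated molecules at ωB97M-V/def2-TZVP//B3LYP-D3(BJ)/def2-SVP in the gas phase. Treating the low modes differently brings a barrier of 35.1 kcal/mol in free energy (low modes after Grimme, 1 atm) above the separated molecules at ωB97M-V/def2-TZVP//B3LYP-D3(BJ)/def2-SVP in the gas phase.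

One definition, then I go on. A standard state is the reference concentration at which a dissolved species is counted when its free energy is quoted. Changing that reference, I get a barrier of 33.1 kcal/mol in free energy (harmonic, 1 M) above the separated molecules at ωB97M-V/def2-TZVP//B3LYP-D3(BJ)/def2-SVP in the gas phase. With the low modes treated as well, I have a barrier of 33.2 kcal/mol in free energy (low modes after Grimme, 1 M) above the separated molecules at ωB97M-V/def2-TZVP//B3LYP-D3(BJ)/def2-SVP in the gas phase.

Now I keep the geometries and change the level. On the geometries optimised at B3LYP-D3(BJ)/def2-SVP, the saddle point's and those of the minima on both sides, the barrier in electronic energy above the separated molecules in the gas phase comes to 16.8 kcal/mol at B3LYP-D3(BJ)/def2-SVP, 19.7 kcal/mol at B3LYP-D3(BJ)/def2-TZVP, 18.0 kcal/mol at M06-2X/6-31G(d) and 20.8 kcal/mol at ωB97M-V/def2-TZVP. Set against B3LYP-D3(BJ)/def2-SVP, B3LYP-D3(BJ)/def2-TZVP//B3LYP-D3(BJ)/def2-SVP raises the barrier, counted from the separated molecules, by 2.9 kcal/mol; both barriers are in electronic energy in the gas phase. Set against B3LYP-D3(BJ)/def2-SVP, M06-2X/6-31G(d)//B3LYP-D3(BJ)/def2-SVP raises the barrier, counted from the separated molecules, by 1.2 kcal/mol; both barriers are in electronic energy in the gas phase.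

Last question: where does the step lead? I start from a reaction energy of -27.0 kcal/mol in electronic energy between the minima at the two ends of the path at B3LYP-D3(BJ)/def2-SVP in the gas phase. I then take a reaction energy of -33.9 kcal/mol in electronic energy between the minima at the two ends of the path at ωB97M-V/def2-TZVP//B3LYP-D3(BJ)/def2-SVP in the gas phase. The calculation also has a reaction energy of -37.3 kcal/mol in electronic energy between the separate, relaxed molecules of the two sides at ωB97M-V/def2-TZVP//B3LYP-D3(BJ)/def2-SVP in the gas phase. The blind forecast of -33.0 kcal/mol for the reaction energy in electronic energy between the separate, relaxed molecules of the two sides at ωB97M-V/def2-TZVP//B3LYP-D3(BJ)/def2-SVP in the gas phase came out 4.3 kcal/mol too high.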